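`C[CH:1]=[C:2]=O.CC(C)(C)C[CH:9]=[O:7]`

Which bonds have to be made and which have to give way between C1, C2, O7 and C9 can be read off the drawing: `C[CH:1]=[C:2]=O.CC(C)(C)C[CH:9]=[O:7]>>CC(C)(C)C[C@H:9]1[C@H:1](C)[C:2](=O)[O:7]1`. As drawn, from left to right, this step is a [2+2] cycloaddition of a ketene with a carbonyl compound to a beta-lactone.

On the left stand two separate molecules. The ketene `C[CH:1]=[C:2]=O` is methylketene: C1 carries a methyl group and a hydrogen, and C2 is the central carbon of the ketene unit, double-bonded to C1. The carbonyl compound `CC(C)(C)C[CH:9]=[O:7]` is an aldehyde: C9 carries a hydrogen and a neopentyl group, which is a methylene with a tert-butyl group on it, and C9 is double-bonded to O7. On the right stands one molecule, the beta-lactone `CC(C)(C)C[C@H:9]1[C@H:1](C)[C:2](=O)[O:7]1`.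

Two bonds form. C1-C9 is the new carbon-carbon bond, joining the methyl-bearing carbon of the ketene to the aldehyde carbon. C2-O7 is the new carbon-oxygen bond, joining the central carbon of the ketene to the aldehyde oxygen. C1-C2 drops to a single bond, and C9-O7 drops to a single bond. The ring of the product has four atoms, three of them carbon and one oxygen. The methyl group and the neopentyl group end on neighbouring ring carbons, C1 and C9, and the drawing gives each of these two carbons a defined configuration.

Everything here is at B3LYP-D3(BJ)/def2-SVP in the gas phase, the geometries and harmonic frequencies too; throughout this class two molecules become one; each reaction energy is the difference between the separate, relaxed molecules of the two sides: what the product side has, less what the reactant side has; free energies are for ideal gases at 298.15 K, each species at 1 atm. The correction of this step is +18.5 kcal/mol: its reaction energy is -34.8 kcal/mol in electronic energy and -16.3 kcal/mol in free energy. Two molecules end as one, so free motion has turned into vibration: the entropy term alone comes to +14.9 kcal/mol; the rest of the correction, +3.6 kcal/mol, is zero-point energy and thermal enthalpy. For the 22,021 computed steps of whatever class in which two molecules become one, the largest with 28 non-hydrogen atoms, +18.1 kcal/mol is the median correction, and from +16.1 kcal/mol to +19.7 kcal/mol lie four in five; for a similar step of a class not counted here: add 18.1 kcal/mol to its electronic reaction energy; margin 2.0 kcal/mol. That margin comes from the classes counted, most of them cycloadditions, and does not hold for every class: many steps that join two molecules add only about 15 kcal/mol. Among 383 counted steps of this class the median correction is +18.2 kcal/mol; +17.1 kcal/mol to +19.0 kcal/mol holds four in five; the step told here stands inside that range. The finer rule puts the reaction energy in free energy of a further step of the class at its electronic reaction energy plus 18.2 kcal/mol, margin 1.1 kcal/mol, as far as that range reaches from the median; both margins are on the correction between the two kinds of energy, neither on the level's own error. This step by the coarser rule: -16.7 kcal/mol, against -16.3 kcal/mol from the calculation, a gap of 0.4 kcal/mol, inside that rule's margin of 2.0 kcal/mol. With the class known, -34.8 kcal/mol plus 18.2 kcal/mol comes to -16.6 kcal/mol, which leaves 0.3 kcal/mol to the computed -16.3 kcal/mol, inside the class's margin of 1.1 kcal/mol; on this step the class's rule is the closer of the two.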